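At the reactant end of the path, before any bond has started to change, two intact molecules face each other in the step `C[Si](C)(C)C[NH2+:9][BH3-:1].[CH2:3]=[O:7]>>C[Si](C)(C)C[NH:9][BH2:1].[CH3:3][OH:7]`. As drawn, from left to right, this step is a transfer of two hydrogens from an amine borane to a carbonyl group.

The amine borane `[BH3-:1][NH2+:9]C[Si](C)(C)C` is drawn with a single bond between boron and nitrogen, a formal negative charge on B1 and a formal positive charge on N9. B1 carries three hydrogens, and H1 is the one of them that moves in this step. Apart from N9, boron bears hydrogens alone. N9 carries two hydrogens, and H9 is the one of them that moves. The third substituent on N9 is a trimethylsilylmethyl group: a methylene carbon joined to N9 and to a silicon atom, which bears three methyl groups. The silicon therefore stands one carbon away from the reacting nitrogen. The partner `[CH2:3]=[O:7]` is formaldehyde, the plainest carbonyl compound: C3 carries two hydrogens, O7 carries none, and the two atoms are joined by a double bond.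

Four bonds to hydrogen make up the change. H9-N9 breaks and B1-H1 breaks, so each of the two neighbouring atoms of the amine borane gives up one hydrogen. H1-C3 forms, which places the hydrogen from boron on the carbonyl carbon. H9-O7 forms, which places the hydrogen from nitrogen on the carbonyl oxygen. C3-O7 drops to a single bond. B1-N9 is drawn as a single bond on both sides of the reaction.

The products can now be read off the atoms. In `[BH2:1][NH:9]C[Si](C)(C)C`, an aminoborane, B1 holds two hydrogens, N9 holds one hydrogen and the trimethylsilylmethyl group, and the formal charges of the reactant are gone. In `[CH3:3][OH:7]`, methanol, C3 holds three hydrogens, the former H1 among them, and O7 holds the former H9. The methylene carbon, the silicon and the three methyl groups pass through the step as drawn in the reactant. Six atoms thus carry all the drawn changes: B1, N9, C3, O7, H1 and H9.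

At B3LYP-D3(BJ)/def2-SVP in the gas phase: electronic energies, counted from the complex of the two partners; a bond's progress is the share made of its change in Wiberg bond order between the path's two ends. The barrier comes to 7.2 kcal/mol, the reaction energy to -23.0 kcal/mol. At the saddle point H9-O7 measures 1.42 Å (bond order 0.25), H1-C3 measures 1.40 Å (bond order 0.43), H9-N9 measures 1.11 Å (bond order 0.64) and B1-H1 measures 1.37 Å (bond order 0.52). 34%: so far, on the mean, the four forming and breaking bonds have come at the saddle point; over 97 steps of the class, computed alike, the median is 38%, and the middle eight tenths run from 35% to 41%: this step lies at the lower edge of that span, within a point of its end. Up to a reaction energy of -15.3 kcal/mol, their median, these steps make up the more downhill half, with saddle points at a median of 38%; the other half at 39%: within a point of each other: in this class the two halves do not part; this step is of the more downhill half. Three classes computed alike, in the order of their median reaction energies, each with that median and with the median of how far the bonds have come at its saddle points: 258 steps of the kind a 1,3-dipolar cycloaddition of an azomethine ylide to an alkene: -43.0 kcal/mol, 27%; this step's own class, 97 steps: -15.3 kcal/mol, 38%; 152 steps of the kind a [1,5]-sigmatropic shift of a silyl group around a cyclopentadiene ring: +1.4 kcal/mol, 51%. In this step's class the bonds have come within 3 points of the class's median in eight of ten or more of the steps: so much to allow for on a next step of the class.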